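The bonds to be made in `C/[N+:5]([CH2-:6])=[CH:1]\[C:8](C)=O.C[C:4]#[C:7]c1ccoc1>>C[N:5]1[CH2:6][C:7](c2ccoc2)=[C:4](C)[C@H:1]1[C:8](C)=O` are C1-C4 and C6-C7, and what has to be broken is a pi bond at each reacting partner: one between C1 and N5, and one of the triple bond C4-C7, which is a double bond in the product. As drawn, from left to right, this step is a 1,3-dipolar cycloaddition of an azomethine ylide to an alkyne.

The ylide is a chain of three atoms, C1, N5 and C6. N5 carries a methyl group and the formal positive charge, and it is double-bonded to C1. C6 is a methylene end with the formal negative charge. C1 bears one hydrogen and an acetyl group, attached through its carbonyl carbon C8. The alkyne is internal: C4 bears a methyl group, and C7 bears a furan ring, joined through a ring carbon one atom removed from the ring oxygen.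

New in the product is a five-membered ring of N5, C6, C7, C4 and C1. C1 is now a stereocentre, drawn as one configuration, and holds the acetyl group and its hydrogen; N5 is a neutral tertiary amine nitrogen; C6 is a ring methylene; C4 and C7 are the two alkene carbons of the ring, with the methyl group and the furan ring.

Geometries from B3LYP-D3(BJ)/def2-SVP; on them electronic energies in the gas phase, barriers from the separated molecules. 4.3 kcal/mol at B3LYP-D3(BJ)/def2-SVP, 7.0 kcal/mol at ωB97M-V/def2-TZVP: this step's barrier moves by +2.7 kcal/mol between the two. For that change the class's median is +2.8 kcal/mol over 209 steps computed alike; eight of ten lie between +1.9 kcal/mol and +3.7 kcal/mol; this step lies inside that span. What carries over to a next step computed alike is the barrier at B3LYP-D3(BJ)/def2-SVP plus the class's median, with an allowance of 0.9 kcal/mol, as an estimate of the barrier at ωB97M-V/def2-TZVP: no fewer than eight of ten counted steps lay within the allowance. Before anything is added, this step's two barriers stand 2.7 kcal/mol apart; the sum with the median, 7.1 kcal/mol, is 0.1 kcal/mol off, within the allowance. This step belongs to the 209 steps counted.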